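Take the reaction `O=[CH:3]C[C:4](O)=[O:9].[NH3:8]>>O=[C:3](C[CH:4](O)[OH:9])[NH2:8]`, in which `O=CCC(=O)O` and `N` give the single product `NC(=O)CC(O)O`. How high is the barrier, and what are the five distances of the forming and breaking bonds at the transition state? On the convention: what follows is electronic energy at B3LYP-D3/TZVP in the gas phase wherever nothing else is named, with each barrier counted from the separate reactants, each as the data set optimised it on its own. The energies are the RGD1 data set's own, at B3LYP-D3/TZVP; the set assigned the saddle point to this reaction with a trained classifier and reports no path followed from it at a DFT level; bond orders and charges are ours, at B3LYP-D3(BJ)/def2-SVP on the data set's geometries.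

Which bonds change? In the reactant the aldehyde carbon C3 carries H3, and a methylene group separates it from the acid carbon C4, which is doubly bonded to O9. Ammonia brings N8 and H8. In the product C3 is an amide carbon bonded to N8, while C4 holds the former H3 and two hydroxyl groups, one of them built from O9 and H8. So C3-N8, C4-H3 and O9-H8 form, C3-H3 and N8-H8 break, and C4-O9 drops to a single bond.

What shape does the saddle point take? The reacting atoms are C3, H3, C4, O9, H8 and N8, and each is joined to the next by a bond that changes. They form a ring of six atoms. Two hydrogens change partners in it: H3 between two carbons, H8 between nitrogen and oxygen.

How far apart do these atoms stand? The calculation gives C4-H3 at 1.50 Å and C3-N8 at 1.59 Å and O9-H8 at 1.57 Å and C3-H3 at 1.67 Å and N8-H8 at 1.09 Å at the transition state.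

How far has each bond come? Here by bond order is meant the Wiberg bond order in the IAO basis, by charge the IAO charge, at B3LYP-D3(BJ)/def2-SVP on the data set's geometries. Around C3, the calculation gives a bond order of 0.76 for C3-N8 at the transition state and a bond order of 0.29 for C3-H3, and at the transition state, C3-H3 and C3-N8 are about equally far along. For the hydrogen that C4 receives, C4-H3 stands at 48% of its change in bond order at the transition state.

What of the hydrogen between nitrogen and oxygen? For this pair N8-H8 stands at 26% of its change in bond order, and O9-H8 stands at 22% of its change in bond order. Set against the changes at the aldehyde carbon, C3-N8 is further along than N8-H8 at the transition state, and C3-H3 is further along than O9-H8 at the transition state.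

What is the bond order of the carbonyl bond of the acid at the saddle point? The calculation gives a bond order of 1.39 for C4-O9 at the transition state.

What charge does the carbon-bound hydrogen carry between its two carbons? The calculation gives H3 with a charge of -0.12 e, between C3 with a charge of 0.40 e and C4 with a charge of 0.44 e.

Where does the saddle point lie overall? In the calculation on average the several forming and breaking bonds stand at 45% of their change in bond order, and the saddle point is central.

How high is the climb? The calculation gives a barrier of 55.3 kcal/mol in electronic energy at B3LYP-D3/TZVP in the gas phase (above the separate reactants, each as the data set optimised it on its own).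

How do the two sides compare in energy? The calculation gives a reaction energy of -15.7 kcal/mol in electronic energy at B3LYP-D3/TZVP in the gas phase (between the molecules of the two sides, each as the data set optimised it on its own). For the way back it gives a reverse barrier of 71.0 kcal/mol in electronic energy at B3LYP-D3/TZVP in the gas phase (above the product as the data set optimised it on its own).

Answer: a barrier of 55.3 kcal/mol in electronic energy at B3LYP-D3/TZVP in the gas phase (above the separate reactants, each as the data set optimised it on its own); C4-H3 at 1.50 Å and C3-N8 at 1.59 Å and O9-H8 at 1.57 Å and C3-H3 at 1.67 Å and N8-H8 at 1.09 Å at the transition state.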